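`CO[C:6]1=[C:3](C2OCCO2)[CH2:4][S:8](=O)(=O)[CH2:2]1>>CO[C:6]([C:3](C1OCCO1)=[CH2:4])=[CH2:2].O=[S:8]=O`

`CO[C:6]1=[C:3](Cl)[CH2:4][S:8](=O)(=O)[CH2:2]1>>CO[C:6]([C:3](Cl)=[CH2:4])=[CH2:2].O=[S:8]=O`

One class holds both reactions shown: taken from left to right as drawn, either one is a cheletropic loss of sulfur dioxide from a 3-sulfolene to a diene.

One change separates the two structures: C3 carries a 1,3-dioxolan-2-yl group in the 1,3-dioxolan-2-yl member and a chlorine atom in the chloro member. On the left-hand side, each member is one molecule with a ring of five atoms: C2, C6, C3, C4 and S8. S8 bears two oxygens, C6 bears a methoxy group, and C6 and C3 share a double bond. On the right-hand side, each member is two separate molecules: sulfur dioxide and an open-chain diene. C4-S8 and C2-S8 are gone, so the ring is open and S8 is bonded to its two oxygens alone. C4-C3 rises to a double bond, C6-C2 rises to a double bond, and C3-C6 drops to a single bond. The diene runs C2, C6, C3, C4, with methylene ends at C2 and C4. On the left, the changed group stands on C3, an atom whose bonds change, next to C4, which is bonded to S8. On the right, it stands on C3 as well, an inner carbon of the diene, next to the methylene end C4.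

What is compared throughout is the electronic reaction energy in the gas phase; lower means further towards the negative; at 1.0 kcal/mol or less apart, two reaction energies are too close to call; both reaction energies are defined alike: the difference between the separate, relaxed molecules of the two sides, with the left-hand side subtracted; the same structures, those optimised at B3LYP-D3(BJ)/def2-SVP, are used at both levels.

At B3LYP-D3(BJ)/def2-SVP the reaction energy of the 1,3-dioxolan-2-yl member is 5.6 kcal/mol and that of the chloro member 2.8 kcal/mol; the two differ by 2.8 kcal/mol, with the chloro member the lower.

The reaction energies at B3LYP-D3(BJ)/def2-TZVP are 12.1 kcal/mol (the 1,3-dioxolan-2-yl member) and 8.6 kcal/mol (the chloro member), so that the chloro member lies 3.5 kcal/mol lower.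

On paper, the chloro member's reaction forwards and the 1,3-dioxolan-2-yl member's backwards add up to an exchange, whose energy is the chloro member's reaction energy less the 1,3-dioxolan-2-yl member's.

Between B3LYP-D3(BJ)/def2-SVP and B3LYP-D3(BJ)/def2-TZVP the shifts in reaction energy are +6.5 kcal/mol for the 1,3-dioxolan-2-yl member, +5.8 kcal/mol for the chloro member; the difference reads -2.8 kcal/mol at B3LYP-D3(BJ)/def2-SVP and -3.5 kcal/mol at B3LYP-D3(BJ)/def2-TZVP and so changes by 0.7 kcal/mol.

For this class the count runs over 438 pairs, which draw on 294 reactions: the median sizes are 4.2 kcal/mol for the shift of a reaction energy and 0.6 kcal/mol for the change of a difference; in eight pairs out of ten the change stays at 1.3 kcal/mol or less; for the 330 pairs that can be ranked at B3LYP-D3(BJ)/def2-SVP, the ranking at B3LYP-D3(BJ)/def2-TZVP is the same in 299, reversed in none and too close to call in 31; this pair is one of the pairs counted for the class.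

If a further pair from the class is to be judged, carry the difference at B3LYP-D3(BJ)/def2-SVP over unchanged; eight times out of ten the difference at B3LYP-D3(BJ)/def2-TZVP lies within 1.3 kcal/mol of that; the lower member stays the lower in 299 of 330 pairs that can be ranked; a difference changes by 0.6 kcal/mol in the median, a reaction energy on its own shifts by 4.2 kcal/mol: at least twice as much; the counts compare one setting with the other and give no verdict on either level.

The rule, applied to this pair, misses by 0.7 kcal/mol, within the 1.3 kcal/mol allowed; the ranking is the same both times: the chloro member lies lower at B3LYP-D3(BJ)/def2-SVP and at B3LYP-D3(BJ)/def2-TZVP.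

How often such an estimate holds was counted on some computed cases of the class; for further cases it may hold less often.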